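`FC(F)(F)c1cccc([C:1]#[N+:6][O-:9])c1.COC(=O)[C:4]#[C:3]C(F)(F)F`

The bonds change in a ring of five atoms at the saddle point: C1, N6 and O9 from one molecule, C3 and C4 from the other. What has to be known about the two molecules before anything else? The first, `FC(F)(F)c1cccc([C:1]#[N+:6][O-:9])c1`, carries a linear chain in which C1 is drawn triply bonded to a positively charged N6, and N6 holds the negatively charged O9; C1 is also attached to a benzene ring with a trifluoromethyl group. The second, `COC(=O)[C:4]#[C:3]C(F)(F)F`, is an alkyne in which C4 bears the methyl ester group and C3 bears a trifluoromethyl group. In the product `COC(=O)[c:4]1[c:1](-c2cccc(C(F)(F)F)c2)[n:6][o:9][c:3]1C(F)(F)F` two new bonds appear: C1-C4 forms and O9-C3 forms. The ester carbon C4 thus ends up next to the aryl-bearing C1, and C3 next to the oxygen.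

How much does it cost to bring the two molecules to this saddle point? A number is worthless until its conventions are fixed: what follows is electronic energy at B3LYP-D3(BJ)/def2-SVP in the gas phase wherever nothing else is named, with each barrier counted from the separated molecules. The saddle point and the minima on both sides were optimised at that level, and every other level is a single point on those structures. Two questions are then open. By how much does the barrier differ when the level is exchanged? And what is the barrier itself at each level?

The shifts come first, beginning with the same functional in another basis set: going from B3LYP-D3(BJ)/def2-SVP to B3LYP-D3(BJ)/def2-TZVP//B3LYP-D3(BJ)/def2-SVP, in electronic energy in the gas phase, raises the barrier, counted from the separated molecules, by 4.1 kcal/mol. What of the second functional, taken in two basis sets? In the one case, going from B3LYP-D3(BJ)/def2-SVP to M06-2X/6-31G(d)//B3LYP-D3(BJ)/def2-SVP, in electronic energy in the gas phase, raises the barrier, counted from the separated molecules, by 3.1 kcal/mol. In the other, going from B3LYP-D3(BJ)/def2-SVP to M06-2X/def2-TZVP//B3LYP-D3(BJ)/def2-SVP, in electronic energy in the gas phase, raises the barrier, counted from the separated molecules, by 7.6 kcal/mol. Two levels remain to be asked about. For the one, going from B3LYP-D3(BJ)/def2-SVP to PBE0-D3(BJ)/def2-TZVP//B3LYP-D3(BJ)/def2-SVP, in electronic energy in the gas phase, raises the barrier, counted from the separated molecules, by 3.8 kcal/mol. For the other, going from B3LYP-D3(BJ)/def2-SVP to ωB97X-D/6-311+G(d,p)//B3LYP-D3(BJ)/def2-SVP, in electronic energy in the gas phase, raises the barrier, counted from the separated molecules, by 5.5 kcal/mol.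

A shift says nothing until the barriers are set beside it in the same order of levels: with the saddle point and the minima on both sides kept as optimised at B3LYP-D3(BJ)/def2-SVP, the barrier in electronic energy above the separated molecules in the gas phase comes to 3.3 kcal/mol at B3LYP-D3(BJ)/def2-SVP, 7.4 kcal/mol at B3LYP-D3(BJ)/def2-TZVP, 6.4 kcal/mol at M06-2X/6-31G(d), 10.9 kcal/mol at M06-2X/def2-TZVP, 7.1 kcal/mol at PBE0-D3(BJ)/def2-TZVP and 8.8 kcal/mol at ωB97X-D/6-311+G(d,p).

What does the ring closure give back once the product is reached? The answer at the geometry's own level is a reaction energy of -84.6 kcal/mol in electronic energy between the separate, relaxed molecules of the two sides at B3LYP-D3(BJ)/def2-SVP in the gas phase. With the other basis set the calculation finds a reaction energy of -76.6 kcal/mol in electronic energy between the separate, relaxed molecules of the two sides at B3LYP-D3(BJ)/def2-TZVP//B3LYP-D3(BJ)/def2-SVP in the gas phase. The second functional yields a reaction energy of -92.5 kcal/mol in electronic energy between the separate, relaxed molecules of the two sides at M06-2X/6-31G(d)//B3LYP-D3(BJ)/def2-SVP in the gas phase. Its other basis set brings a reaction energy of -83.0 kcal/mol in electronic energy between the separate, relaxed molecules of the two sides at M06-2X/def2-TZVP//B3LYP-D3(BJ)/def2-SVP in the gas phase. Next stands a reaction energy of -86.2 kcal/mol in electronic energy between the separate, relaxed molecules of the two sides at PBE0-D3(BJ)/def2-TZVP//B3LYP-D3(BJ)/def2-SVP in the gas phase. The final single point comes to a reaction energy of -84.8 kcal/mol in electronic energy between the separate, relaxed molecules of the two sides at ωB97X-D/6-311+G(d,p)//B3LYP-D3(BJ)/def2-SVP in the gas phase.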